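Two bonds have to be made in `C[CH:8]=[N+:9]=[N-:5].FC(F)[C:6]#[CH:3]>>C[C@@H:8]1[N:9]=[N:5][C:6](C(F)F)=[CH:3]1`: C8-C3 and N5-C6. On the one side stands `C[CH:8]=[N+:9]=[N-:5]`, whose chain runs from C8, which carries a methyl group and a hydrogen, through N9 to the terminal N5. On the other side stands `[CH:3]#[C:6]C(F)F`, in which C3 carries a hydrogen and C6 carries the difluoromethyl group. No bond is drawn as breaking outright. C8-N9 drops to a single bond, and C3-C6, drawn triple in the alkyne, drops to a double bond. The ring of `C[C@H:8]1[CH:3]=[C:6](C(F)F)[N:5]=[N:9]1` has five members: C8, N9, N5, C6 and C3. As drawn, from left to right, this step is a 1,3-dipolar cycloaddition of a diazo compound to an alkyne.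

The saddle point and the minima on both sides were optimised at B3LYP-D3(BJ)/def2-SVP in the gas phase, and each other level in this discussion is a single point on those geometries. At the saddle point the reacting atoms form a ring of five atoms. Two questions stay open from the structures alone. How high does this saddle point stand above the two separated molecules? And how far does that number differ from one level to another?

Unless the sentence names something else, read every energy as electronic energy at B3LYP-D3(BJ)/def2-SVP in the gas phase and every barrier as measured from the separated molecules. For the level of the geometry itself, the calculation finds a barrier that comes to 7.2 kcal/mol in electronic energy above the separated molecules at B3LYP-D3(BJ)/def2-SVP in the gas phase. Next in line, the single point on these geometries yields a barrier that comes to 6.4 kcal/mol in electronic energy above the separated molecules at PBE0-D3(BJ)/def2-SVP//B3LYP-D3(BJ)/def2-SVP in the gas phase. With another functional and another basis set, the third level arrives at a barrier that comes to 10.4 kcal/mol in electronic energy above the separated molecules at ωB97X-D/6-311+G(d,p)//B3LYP-D3(BJ)/def2-SVP in the gas phase.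

What of the two ends of the step, the separate reactants and the ring? The computed figure at the level of the geometry is a -59.9 kcal/mol reaction energy in electronic energy between the separate, relaxed molecules of the two sides at B3LYP-D3(BJ)/def2-SVP in the gas phase. The second level returns a -68.7 kcal/mol reaction energy in electronic energy between the separate, relaxed molecules of the two sides at PBE0-D3(BJ)/def2-SVP//B3LYP-D3(BJ)/def2-SVP in the gas phase. The third level returns a -63.0 kcal/mol reaction energy in electronic energy between the separate, relaxed molecules of the two sides at ωB97X-D/6-311+G(d,p)//B3LYP-D3(BJ)/def2-SVP in the gas phase.

The barriers can now be set against that of the geometry's own level, in the order used above. Going from B3LYP-D3(BJ)/def2-SVP to PBE0-D3(BJ)/def2-SVP//B3LYP-D3(BJ)/def2-SVP, in electronic energy in the gas phase, moves the barrier, counted from the separated molecules, by 0.8 kcal/mol: the two values count as about the same. For the third level, going from B3LYP-D3(BJ)/def2-SVP to ωB97X-D/6-311+G(d,p)//B3LYP-D3(BJ)/def2-SVP, in electronic energy in the gas phase, raises the barrier, counted from the separated molecules, by 3.2 kcal/mol.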